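Which bonds have to be made and broken in `COC(=O)[C@:2]12[C@H](SC)[C@@H](C)[C@H:5]([CH:1]=[CH:6]1)[O:8][C:7]2=O>>COC(=O)[C:2]1=[CH:6][CH:1]=[CH:5][C@H](C)[C@H]1SC.O=[C:7]=[O:8]`? As drawn, from left to right, this step is a retro-Diels-Alder loss of carbon dioxide from the bicyclic adduct of a 2-pyrone and an alkene. Read the two sides and you have your answer: two bonds break, C2-C7 and C5-O8, and none forms between atoms that were apart.

What are you looking at on the left? C2 and C5 are the two bridgeheads, and three bridges of two atoms each link them. One bridge is the alkene made of C6 and C1. Another is the lactone, running from C2 through the carbonyl carbon C7 and the ring oxygen O8 to C5. The third is a pair of saturated carbons: the one bonded to C2 bears a methylthio group, and the one bonded to C5 bears a methyl group.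

What else sits at the reacting atoms? C2 carries a methyl ester group as its fourth substituent, C5 carries one hydrogen, and C6 and C1 carry one hydrogen each.

And on the right? C7 and O8 leave with the carbonyl oxygen as carbon dioxide, and O8-C7 rises to a double bond. The other product is a six-membered carbocycle, a cyclohexadiene. In it, C2-C6 rises to a double bond, C1-C5 rises to a double bond, and C6-C1 drops to a single bond. C2, with its ester group, and C5, with its hydrogen, are now the two ends of a conjugated diene.

Every barrier here is an electronic energy at B3LYP-D3(BJ)/def2-SVP; as its zero a barrier has the reactant at its lowest located minimum; a solvent model enters by single points alone, on the geometries optimised in the gas phase. The barrier of this step is 28.9 kcal/mol in the gas phase, 28.3 kcal/mol in a conductor-like polarizable continuum model of toluene, and the shift is -0.6 kcal/mol. Taking the 400 counted steps of the class together, the median shift of the barrier is -0.9 kcal/mol; eight of ten lie between -1.2 kcal/mol and -0.3 kcal/mol; this step belongs to those counted and lies within that span. Should a further step of the class come up, its barrier in the gas phase less 0.9 kcal/mol stands for the one in the conductor-like model of toluene; the margin on that is 0.6 kcal/mol (so far does the span reach from its median); no error of a continuum model is in that margin, only the spread of the shift; more than half of the median shift is margin here (0.6 kcal/mol of 0.9 kcal/mol): the direction carries to a further step, the size much less so. Taking this step as the case, 28.9 kcal/mol less 0.9 kcal/mol is 28.0 kcal/mol; the barrier computed in the conductor-like model of toluene is 28.3 kcal/mol; the two lie 0.3 kcal/mol apart, inside the margin; had nothing been taken off, 0.6 kcal/mol would lie between the two. With the geometries unchanged, a better level, ωB97M-V/def2-TZVP, gives this step a gas-phase barrier of 36.4 kcal/mol.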